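The forecaster had the drawing and knew which bonds change, and nothing else: no energy, no length and no charge from any calculation. What can such a reader take from the page? The reaction is `CC[N+:2](=[CH2:9])[O-:4].CO[CH:7]=[CH2:8]>>CC[N:2]1[CH2:9][CH2:8][C@H:7](OC)[O:4]1`. As drawn, from left to right, this step is a 1,3-dipolar cycloaddition of a nitrone to an alkene. Partner A is `[CH2:9]=[N+:2]([O-:4])CC`, which bears N2, O4 and C9, and partner B is `[CH2:8]=[CH:7]OC`, which bears C7 and C8. In partner A, N2 carries an ethyl group, a double bond to C9 and a single bond to O4; N2 bears the positive formal charge and O4 the negative one. In partner B, C7 carries the methoxy group and C8 is the methylene end of the double bond. Two bonds form, C9-C8 and O4-C7, and the product holds a ring of five atoms: N2, C9, C8, C7 and O4. In the same step C9-N2 drops to a single bond, and so does C8-C7. The drawing says which atoms meet. It cannot say how high the climb is, how long the two contacts are at the top, or how far the step has come by then.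

The forecaster reasoned that a nitrone with no carbon substituent on C9 would be a relatively reactive dipole, and it expected the barrier to match. The forecaster judged that turning two pi bonds into two sigma bonds would make the step strongly exothermic, and it concluded that the transition state should lie early. The forecaster argued that the methoxy group on C7 would push electron density onto C8. It reasoned that this polarisation would leave the carbon-oxygen contact noticeably longer than the carbon-carbon one.

Is there one event along the path, or several? The path runs in one stage, and the saddle point carries a single imaginary frequency of 410i cm-1. How long is the carbon-carbon contact there? The optimised structure has C9-C8 measuring 2.14 Å at the transition state. The forecast of 2.18 Å for C9-C8 turned out 0.04 Å too long, which counts as a hit. And the carbon-oxygen contact? The same structure has O4-C7 measuring 2.24 Å. The forecast of 2.40 Å for O4-C7 turned out 0.16 Å too long. What should these distances be set against? The finished ring has C9-C8 measuring 1.54 Å at the product end of the path and O4-C7 measuring 1.42 Å.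

A distance alone leaves open how much bond exists at that separation, so a second measure is needed. Bond orders are Wiberg bond orders in the IAO basis and charges are IAO charges, at B3LYP-D3(BJ)/def2-SVP. At the saddle point the calculation finds C9-C8 with a bond order of 0.41 at the transition state and O4-C7 with a bond order of 0.28. The bonds of the two partners stand beside them, with C9-N2 with a bond order of 1.38, C8-C7 with a bond order of 1.48 and N2-O4 with a bond order of 1.19. How far has each new bond come? C9-C8 stands at 41% of its change in bond order, and O4-C7 stands at 29% of its change in bond order. The two forming bonds have made 35% of their change in bond order on average. The blind forecast that the transition state would be early holds: the transition state is early.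

Has charge moved on the atoms that meet? The carbon of the dipole starts as C9 with a charge of -0.26 e at the reactant end of the path and appears as C9 with a charge of -0.18 e at the transition state. Its oxygen starts as O4 with a charge of -0.52 e at the reactant end of the path and appears as O4 with a charge of -0.49 e at the transition state. On the alkene, the carbon with the methoxy group starts as C7 with a charge of 0.07 e at the reactant end of the path and appears as C7 with a charge of 0.11 e at the transition state. Which pair of frontier orbitals lies closer in energy? The gap from the HOMO of partner B to the LUMO of partner A at B3LYP-D3(BJ)/def2-SVP, 5.5 eV, is smaller than the gap from the HOMO of partner A to the LUMO of partner B at B3LYP-D3(BJ)/def2-SVP, 6.7 eV.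

That leaves the energies. Unless something else is named, barriers are counted from the complex of the two partners and given in electronic energy, in the gas phase, at ωB97M-V/def2-TZVP//B3LYP-D3(BJ)/def2-SVP. What does it cost to bend the two partners into the shape of the saddle point, and what comes back once they interact? The 16.4 kcal/mol of electronic energy to distort partner A, the 9.9 kcal/mol of electronic energy to distort partner B and the electronic interaction energy of -19.0 kcal/mol between them add up to the barrier of 7.3 kcal/mol in electronic energy above the separated molecules at B3LYP-D3(BJ)/def2-SVP in the gas phase. What separates the two ends of the path? The calculation finds a -34.6 kcal/mol reaction energy between the minima at the two ends of the path, in electronic energy at ωB97M-V/def2-TZVP//B3LYP-D3(BJ)/def2-SVP in the gas phase. One question remains, the height of the climb itself. For that the calculation gives a 16.7 kcal/mol barrier above the complex of the two partners, in electronic energy at ωB97M-V/def2-TZVP//B3LYP-D3(BJ)/def2-SVP in the gas phase. The blind forecast of 13.5 kcal/mol for the barrier in electronic energy above the complex of the two partners at ωB97M-V/def2-TZVP//B3LYP-D3(BJ)/def2-SVP in the gas phase turned out 3.2 kcal/mol too low.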